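At the saddle point of this step, which of the new carbon-carbon bonds is the shorter? We put the reaction on the board: `CC/[CH:2]=[CH:6]/C(=O)Oc1cc2c(s1)CCN([C@H](C(=O)OC)c1ccccc1Cl)C2.C1[CH:9]=[CH:7][CH:8]=[CH:3]1>>CC[C@@H:2]1[C@@H:6](C(=O)Oc2cc3c(s2)CCN([C@H](C(=O)OC)c2ccccc2Cl)C3)[C@H:3]2C[C@@H:9]1[CH:7]=[CH:8]2`. Read left to right, the step is a Diels-Alder reaction. The left-hand reactant is the substrate and the right-hand one is the cyclopentadiene.

Let us read the drawing. In the substrate, C2 and C6 are the alkene carbons. C2 carries an ethyl group. C6 carries the ester group, whose single-bonded oxygen is joined to a thiophene ring. That ring is fused to a nitrogen-containing ring, and the nitrogen bears a carbon with a methyl ester and a chlorophenyl ring. In the cyclopentadiene, C9 and C3 are the outer carbons of the diene unit, and a methylene carbon links them.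

C2-C9 forms and C6-C3 forms. C2-C6 turns into a single bond, C9-C7 falls to a single bond, C8-C3 falls to a single bond, and C7-C8 turns into a double bond. The ethyl-bearing carbon thus bonds to C9, and the ester-bearing carbon bonds to C3. The alkene carbons carry different groups: how do the new bonds compare at the transition state? Which partner gives up electrons, and which takes them up? How high is the barrier? The energies and geometries are those of OrbMol v2, a neural network potential. The potential stands in for ωB97M-V with def2-TZVPD. Energies and geometries both include a correction from a small network taught on like steps at the potential's target DFT level.

In the calculation, C6-C3 at the saddle point, 2.33 Å, is longer than C2-C9, 2.09 Å. How long are these bonds once made? The optimised structure on the product side has a C2-C9 separation of 1.56 Å in the path's last minimum and a C6-C3 distance of 1.57 Å at the product end of the path.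

Next we ask how much bonding each contact carries at the saddle point. For this, GFN2-xTB provided charges and Wiberg bond orders. The new bonds show a C2-C9 bond order of 0.40 at the saddle point and a C6-C3 bond order of 0.26. Of the bonds drawn double in the reactants, the structure has a C2-C6 bond order of 1.43, a C9-C7 bond order of 1.42 and a C8-C3 bond order of 1.49. The bond drawn single in the cyclopentadiene has a C7-C8 bond order of 1.40.

Now the electrons. The cyclopentadiene has given up electron density at the saddle point, and the substrate has taken up electron density at the transition state.

What does this arrangement cost in energy, and where does the step finish? Throughout, the zero is the two partners' complex, with gas-phase electronic energy. The calculation finds an 18.5 kcal/mol barrier. On the product side stands a reaction energy of -23.1 kcal/mol, from one end of the path to the other. The start is one located arrangement of the partners, in one conformer, which need not be the lowest. The carbonyl group on the alkene lies away from the diene (exo), and the other approach is not told here.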